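`[Cl:8][C:5][Cl:1].CC(C)(C(F)(F)F)[C:3]#[CH:4]>>CC(C)(C(F)(F)F)[C:3]1=[CH:4][C:5]1([Cl:8])[Cl:1]`

`[Cl:8][C:5][Cl:1].CC(C)CC(C)(C)[C:3]#[CH:4]>>CC(C)CC(C)(C)[C:3]1=[CH:4][C:5]1([Cl:8])[Cl:1]`

The pair shown is made of two reactions of a single class: each time, from left to right as drawn, an addition of a singlet carbene to an alkyne (a cyclopropene forms).

The single change between the two structures is one group: the trifluoromethyl member carries a trifluoromethyl group where the isobutyl member carries an isobutyl group. On the left-hand side of each reaction stand two molecules. One is the carbene, whose carbon C5 bears the chlorine atoms Cl1 and Cl8 and has no bond to any other carbon. The other is a terminal alkyne, with C3 and C4 joined by a triple bond and a hydrogen on C4. On the right-hand side stands one molecule, a cyclopropene, whose three-membered ring consists of C3, C4 and C5. Two bonds are new in both reactions: C5-C4 and C5-C3. The C4-C3 link is triple on the left-hand side and double on the right-hand side, and one of its three bonds is gone; no pair of bonded atoms is separated. The changed group stands on none of C3, C4 and C5. It is attached to the quaternary carbon bonded to C3, further off from the atoms whose bonds change, and it has this position on both sides of each reaction.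

A difference of 1.0 kcal/mol or less is too close to call; above that, the lower reaction energy is the more negative or less positive one; for both members the reaction energy is taken between the separate, relaxed molecules of the two sides, right-hand side less left-hand side; the level B3LYP-D3(BJ)/def2-SVP and the gas phase are common to the four reaction energies; the structures of reactants and products were optimised once, at B3LYP-D3(BJ)/def2-SVP, and their harmonic frequencies come from that level too; in the free energies the temperature is 298.15 K and each molecule is an ideal gas at 1 atm; where two molecules become one, the free motion of two is traded for vibration in one, and the entropy so lost puts the reaction energy in free energy above the electronic one.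

In electronic energy, -74.4 kcal/mol is computed as the reaction energy of the trifluoromethyl member, -75.8 kcal/mol as that of the isobutyl member; the difference comes to 1.4 kcal/mol, and the lower value belongs to the isobutyl member.

The trifluoromethyl member's reaction energy in free energy amounts to -59.0 kcal/mol, the isobutyl member's to -59.4 kcal/mol; the two differ by 0.4 kcal/mol: too close to call.

On paper, the isobutyl member's reaction forwards and the trifluoromethyl member's backwards add up to an exchange, whose energy is the isobutyl member's reaction energy less the trifluoromethyl member's.

On going from electronic energy to free energy the reaction energy of the trifluoromethyl member shifts by +15.4 kcal/mol, the one of the isobutyl member by +16.4 kcal/mol; with its sign, the difference is -1.4 kcal/mol before and -0.4 kcal/mol after the change, 1.0 kcal/mol apart.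

In this class, where 249 pairs of 147 reactions are counted, signs aside, the median is 15.8 kcal/mol for a reaction energy's shift and 0.4 kcal/mol for a difference's change, and 0.8 kcal/mol bounds the change in eight pairs out of ten; 101 pairs can be ranked in electronic energy, and in free energy the ranking is unchanged in 63, reversed in none and lost, as too close, in 38; this pair is one of the pairs counted for the class.

If a pair is a new one of this class, the difference in electronic energy is kept as the estimate in free energy, with 0.8 kcal/mol either way covering eight cases out of ten; in 63 of the 101 ranked pairs the lower member stays the same; one reaction energy alone shifts by 15.8 kcal/mol in the median, at least double the 0.4 kcal/mol of a difference; the accuracy of the harmonic treatment is not what these counts test.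

This pair's own difference changes by 1.0 kcal/mol between the two settings, outside the rule's 0.8 kcal/mol; in electronic energy the lower reaction energy belongs to the isobutyl member; in free energy the call is too close.

How often such an estimate holds was counted on some computed cases of the class; for further cases it may hold less often.

On the same geometries the more reliable ωB97M-V/def2-TZVP gives electronic reaction energies of -68.4 kcal/mol for the trifluoromethyl member and -69.0 kcal/mol for the isobutyl member.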